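The question asks how high the barrier of the step `Brc1ccc([C:6]2=[CH:9][C@@H:4]3O[C@H:5]2[CH:7]=[CH:3]3)cc1>>Brc1ccc(-[c:6]2[cH:9][cH:4]o[cH:5]2)cc1.[CH:3]#[CH:7]` is and how far that figure differs from one setting to the next.

Two bonds break, C4-C3 and C5-C7, and no new bond joins atoms that stand apart in the reactant. The reactant `Brc1ccc([C:6]2=[CH:9][C@H:4]3[CH:3]=[CH:7][C@@H:5]2O3)cc1` is a bicycle: a six-membered carbon ring runs through C4, C9, C6, C5, C7 and C3, and a single oxygen bridges C4 and C5. That bridge divides the skeleton into two five-membered rings that share the oxygen, C4 and C5. One of them holds the double bond between C6 and C9, the other the double bond between C7 and C3. C6 carries the para-bromophenyl group; C9, C4, C5, C7 and C3 each carry one hydrogen.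

Cutting C4-C3 and C5-C7 releases the two-carbon unit of C3 and C7 as ethyne, `[CH:3]#[CH:7]`. What stays behind is the five-membered ring of the oxygen, C4, C9, C6 and C5, and that ring is the furan `Brc1ccc(-[c:6]2[cH:9][cH:4]o[cH:5]2)cc1`, with the aryl group on C6. Four bonds change their order on the way. C4-C9 rises to a double bond and C6-C5 rises to a double bond, while C9-C6 drops to a single bond. C7-C3 rises to a triple bond. Counted on the drawing, three electron pairs are redistributed: those of C4-C3, of C5-C7 and of the second bond between C6 and C9. The step passes through one saddle point on the way from the bicycle to furan and ethyne, and its height is what is sought.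

Energies are electronic, at B3LYP-D3(BJ)/def2-SVP; the barrier is counted from the minimum at the reactant end of the path; each number in a solvent rests on single points at the gas-phase geometries and is set against the gas phase; 0.5 kcal/mol or less counts as about the same. The calculation gives this step a barrier of 37.0 kcal/mol in the gas phase. With the conductor-like model, acetonitrile leaves the barrier unchanged to the tenth of a kcal/mol; toluene leaves it unchanged to the tenth of a kcal/mol: both count as about the same as in the gas phase. The para-bromophenyl group stays on C6 through the step, and its carbon-bromine bond is untouched. With SMD, acetonitrile raises the barrier by 1.1 kcal/mol; toluene raises it by 1.6 kcal/mol. The bridging oxygen stays bonded to both C4 and C5 and becomes the ring oxygen of the furan. The two continuum models part most for toluene: SMD gives a barrier 1.6 kcal/mol higher than the conductor-like model. The charges are IAO charges. The labelled atoms as drawn are the carbons C3, C4, C5, C6, C7 and C9, and at them C4-C3 and C5-C7 break, C4-C9 and C6-C5 rise to double bonds, C9-C6 drops to a single bond and C7-C3 rises to a triple bond. At the transition state the labelled atoms bear 0.11 e more charge, signs aside, than at the reactant end of the path. Take 100 steps computed alike whose labelled atoms bear over 0.10 e more charge, signs aside, at the transition state: acetonitrile in the conductor-like model lowers the barrier in 62 of them, leaves it about the same in 21 and raises it in 17; this step is among the 21 with about the same barrier; in SMD acetonitrile raises this step's barrier.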